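`C[N-:6]/[NH+:9]=[C:5](/C)[CH:3](C)[CH3:7]`

A: C7-N6 has to form and C7-C3 has to break. The reaction as drawn is `C[N-:6]/[NH+:9]=[C:5](/C)[CH:3](C)[CH3:7]>>C[N:6]([NH:9]/[C:5](C)=[CH:3]/C)[CH3:7]`.

B: So C7, with its three hydrogens, leaves C3 and ends up on N6. What does the rest of the chain do?

A: N9-C5 drops to a single bond and C5-C3 rises to a double bond. As drawn, the double bond moves from between N9 and C5 to between C5 and C3.

B: And the charges in the drawing?

A: In the reactant, N6 carries a methyl group and a negative charge, and its neighbour N9 carries a hydrogen and a positive charge. In the product, neither nitrogen carries a formal charge: N6 holds two methyl groups and N9 keeps its hydrogen.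

B: What about the carbons?

A: C5 bears a methyl group on both sides of the arrow. C3 starts with a hydrogen, a methyl group and C7, and it ends with the hydrogen and the methyl group, besides C5. The hydrogens on C3 and N9 stay where they are.

B: Fine. What do we count energies and bonds by?

A: What follows is electronic energy at B3LYP-D3(BJ)/def2-SVP in the gas phase wherever nothing else is named, with each barrier counted from the minimum at the reactant end of the path. Likewise, bond orders are Wiberg bond orders in the IAO basis and charges are IAO charges.

B: Take C7 and its two bonds, C7-C3 and C7-N6.

A: In the calculation, 26% into the stretch of the path in which the bonds change, the electronic energy at B3LYP-D3(BJ)/def2-SVP in the gas phase stands at 47.5 kcal/mol above the minimum at the reactant end of the path; C7-N6 is 2.36 Å long (bond order 0.20), C7-C3 is 2.08 Å long (0.72).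

B: Where does the transition state lie?

A: The transition state comes at 47% of the stretch of the path in which the bonds change. Judged by how far the bond changes have come, the transition state is central.

B: How high is that saddle point?

A: The climb comes out as a barrier of 55.5 kcal/mol in electronic energy above the minimum at the reactant end of the path at B3LYP-D3(BJ)/def2-SVP in the gas phase. Beside it stands a barrier of 57.6 kcal/mol in electronic energy above the minimum at the reactant end of the path at ωB97M-V/def2-TZVP//B3LYP-D3(BJ)/def2-SVP in the gas phase. The path runs in one stage.

B: Now C7 again, with C7-N6 and C7-C3, on the other side of the transition state.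

A: There, 76% into the stretch of the path in which the bonds change, the electronic energy at B3LYP-D3(BJ)/def2-SVP in the gas phase stands at 42.6 kcal/mol above the minimum at the reactant end of the path; C7-N6 is 1.95 Å long (bond order 0.77), C7-C3 is 2.57 Å long (0.10). The point at 76% of that stretch is not the path's end: its energy stands 50.9 kcal/mol above the minimum at the product end of the path. The reaction comes out with a -8.3 kcal/mol reaction energy in electronic energy between the minima at the two ends of the path at B3LYP-D3(BJ)/def2-SVP in the gas phase.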